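`O=[C:7]([CH:9]=[N+:3]=[N-:8])[CH2:5]C1OCCO1>>[N:8]#[N:3].O=[C:7]=[CH:9][CH2:5]C1OCCO1`

`COC(=O)C[CH2:5][C:7](=O)[CH:9]=[N+:3]=[N-:8]>>COC(=O)C[CH2:5][CH:9]=[C:7]=O.[N:3]#[N:8]`

One class holds both reactions shown: taken from left to right as drawn, either one is a Wolff rearrangement.

In both reactions the left-hand side is a single molecule with the same reacting chain: C5 is bonded to the carbonyl carbon C7, and C7 is bonded to the diazo carbon C9, which carries N3 and, beyond it, the terminal N8. The right-hand side of each is two molecules: molecular nitrogen, built from N3 and N8, and a ketene. For both reactions alike, the right-hand side has a new bond, C5-C9, which is absent on the left-hand side. C5-C7 and C9-N3 are gone. C7-C9, drawn single on the left-hand side, rises to a double bond, and N3-N8, drawn double there, is a triple bond on the right-hand side. The one group that is changed stands on C5, an atom whose bonds change, on both sides of each reaction. In the 1,3-dioxolan-2-yl member, C5 carries the dioxolane ring through the ring carbon between the two oxygens. In the (methoxycarbonyl)methyl member, C5 carries a methylene carbon bearing the methyl ester. In either member the group's attached carbon lies two bonds from C7 on the left-hand side and two bonds from C9 on the right-hand side.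

Lower means further towards the negative; at 1.0 kcal/mol or less apart, two reaction energies are too close to call; what is compared throughout is the electronic reaction energy in the gas phase; either member's reaction energy is a difference between the separate, relaxed molecules of the two sides: right-hand side less left-hand side; the same structures, those optimised at B3LYP-D3(BJ)/def2-SVP, are used at both levels.

At B3LYP-D3(BJ)/def2-SVP the reaction energy of the 1,3-dioxolan-2-yl member is -23.7 kcal/mol and that of the (methoxycarbonyl)methyl member -20.7 kcal/mol: the 1,3-dioxolan-2-yl member is lower in reaction energy by 3.0 kcal/mol.

At B3LYP-D3(BJ)/def2-TZVP the 1,3-dioxolan-2-yl member shows a reaction energy of -28.7 kcal/mol, the (methoxycarbonyl)methyl member one of -26.5 kcal/mol; the 1,3-dioxolan-2-yl member's reaction energy is the lower of the two, by 2.2 kcal/mol.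

The difference, the (methoxycarbonyl)methyl member's reaction energy less the 1,3-dioxolan-2-yl member's, is itself a reaction energy: that of a formal exchange, the (methoxycarbonyl)methyl member's reaction run forwards and the 1,3-dioxolan-2-yl member's run backwards.

The step from B3LYP-D3(BJ)/def2-SVP to B3LYP-D3(BJ)/def2-TZVP changes the reaction energy of the 1,3-dioxolan-2-yl member by -5.0 kcal/mol and that of the (methoxycarbonyl)methyl member by -5.8 kcal/mol; that takes the difference from +3.0 kcal/mol to +2.2 kcal/mol: a change of 0.8 kcal/mol.

From 108 reactions of this class 135 pairs were formed and counted: the median shift of a reaction energy is 5.7 kcal/mol in size, the median change of a difference 0.4 kcal/mol; eight in ten differences change by 0.8 kcal/mol or less; ranking is possible at B3LYP-D3(BJ)/def2-SVP for 63 pairs: at B3LYP-D3(BJ)/def2-TZVP the ranking comes out the same in 53, opposite in none, too close to call in 10; this pair is one of the pairs counted for the class.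

Given a further pair from this class, take the difference at B3LYP-D3(BJ)/def2-TZVP to be its value at B3LYP-D3(BJ)/def2-SVP: within 0.8 kcal/mol of that value eight times out of ten; the ranking is kept in 53 of 63 ranked pairs; one reaction energy alone shifts by 5.7 kcal/mol in the median, at least double the 0.4 kcal/mol of a difference; the counts compare one setting with the other and give no verdict on either level.

For this pair the rule is off by 0.8 kcal/mol, a miss within the 0.8 kcal/mol that covers eight pairs in ten; the 1,3-dioxolan-2-yl member stays the lower member, at B3LYP-D3(BJ)/def2-SVP and at B3LYP-D3(BJ)/def2-TZVP.

How often such an estimate holds was counted on some computed cases of the class; for further cases it may hold less often.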